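Start with what the drawing shows. In `[H]/N=[C:3](/C)[N:7](C)[C:9](N)=[CH2:1]` the nitrogen N7 carries a methyl group and sits between two carbons. One is C3, which bears a methyl group and is doubly bonded to an imine nitrogen with one hydrogen. The other is C9, which bears an amino group and is doubly bonded to the terminal methylene carbon C1. In `[H]/N=[C:3](/C)[CH2:1]/[C:9](N)=[N:7]/C` the imine carbon C3 is attached to C1, and N7 keeps only its methyl group and C9.

What has to happen to the bonds? C3-C1 forms. N7-C3 breaks. N7-C9 rises to a double bond. C9-C1 drops to a single bond. The imidoyl group on C3 thus moves from the nitrogen end to the carbon end of the three-atom unit N7, C9, C1. At the saddle point the reacting atoms C3, N7, C9 and C1 form a ring of four atoms.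

A sceptic now asks where the geometries come from. The saddle point and the minima on both sides of it were optimised at B3LYP-D3(BJ)/def2-SVP in the gas phase; every other level enters as a single point on those structures. Before any energy is quoted, the convention must be fixed: barriers are counted from the minimum at the reactant end of the path; unless something else is named they are given in electronic energy, in the gas phase, at B3LYP-D3(BJ)/def2-SVP.

How much does the height of this saddle point depend on the level that is named with it? Does leaving out the dispersion term change the number? Does another level with another basis set give something else?

Take the shifts one level at a time, beginning with the level closest in name to the geometry's own. For this migration, going from B3LYP-D3(BJ)/def2-SVP to B3LYP/def2-SVP//B3LYP-D3(BJ)/def2-SVP, in electronic energy in the gas phase, moves the barrier, counted from the minimum at the reactant end of the path, by 0.8 kcal/mol, which counts as about the same. Then the range-separated level with the triple-zeta basis: going from B3LYP-D3(BJ)/def2-SVP to ωB97M-V/def2-TZVP//B3LYP-D3(BJ)/def2-SVP, in electronic energy in the gas phase, moves the barrier, counted from the minimum at the reactant end of the path, by 0.3 kcal/mol, which counts as about the same.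

With the shifts known, what are the heights themselves? For the move of C3 from N7 to C1, on the geometries optimised at B3LYP-D3(BJ)/def2-SVP, the saddle point's and those of the minima on both sides, the barrier in electronic energy above the minimum at the reactant end of the path in the gas phase comes to 47.3 kcal/mol at B3LYP-D3(BJ)/def2-SVP, 46.6 kcal/mol at B3LYP/def2-SVP, 48.4 kcal/mol at M06-2X/def2-TZVP and 47.0 kcal/mol at ωB97M-V/def2-TZVP.

One question is left: where does the product minimum lie relative to the reactant minimum? At the geometry's own level the step has a -3.9 kcal/mol reaction energy in electronic energy between the minima at the two ends of the path at B3LYP-D3(BJ)/def2-SVP in the gas phase. Next comes a -5.3 kcal/mol reaction energy in electronic energy between the minima at the two ends of the path at B3LYP/def2-SVP//B3LYP-D3(BJ)/def2-SVP in the gas phase. The third level yields a -4.8 kcal/mol reaction energy in electronic energy between the minima at the two ends of the path at M06-2X/def2-TZVP//B3LYP-D3(BJ)/def2-SVP in the gas phase. The fourth level assigns the step a -6.2 kcal/mol reaction energy in electronic energy between the minima at the two ends of the path at ωB97M-V/def2-TZVP//B3LYP-D3(BJ)/def2-SVP in the gas phase.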